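`C/[CH:3]=[CH:2]/[CH:7]=[CH:4]/CO.c1coc([CH:9]=[O:8])n1`

The ring in which the bonds change has six atoms, C3, C2, C7, C4, C9 and O8, and the reaction as drawn shows how it closes: `C/[CH:3]=[CH:2]/[CH:7]=[CH:4]/CO.c1coc([CH:9]=[O:8])n1>>C[C@@H:3]1[CH:2]=[CH:7][C@H:4](CO)[C@@H:9](c2ncco2)[O:8]1`

The step drawn here, read from left to right, is a hetero-Diels-Alder reaction of a diene with a heterodienophile.

Which bonds are involved? C4-C9 and C3-O8 are the two new bonds. C2-C3, C4-C7 and C9-O8 each drop to a single bond, and C7-C2 rises to a double bond. In the product, C3 carries the methyl group, C4 the hydroxymethyl group and C9 the oxazole ring. The transition state is exo.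

Three questions stay open. How high is the barrier? From where is it counted? How does the number move with the method of calculation and with a solvent around the molecules?

An energy needs its convention before it can be quoted. The setting, unless another is named: electronic energy, ωB97M-V/def2-TZVP//B3LYP-D3(BJ)/def2-SVP, the gas phase, with a barrier measured from the separated molecules.

Now the height of the saddle point. For this step the calculation finds a barrier of 17.8 kcal/mol in electronic energy above the separated molecules at ωB97M-V/def2-TZVP//B3LYP-D3(BJ)/def2-SVP in the gas phase.

Is there a second place to count from? The same saddle point also carries a barrier of 22.7 kcal/mol in electronic energy above the complex of the two partners at ωB97M-V/def2-TZVP//B3LYP-D3(BJ)/def2-SVP in the gas phase.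

How far apart do the two zeros lie? Counted from the complex of the two partners the barrier in electronic energy at B3LYP-D3(BJ)/def2-SVP in the gas phase is 8.3 kcal/mol higher than counted from the separated molecules. Keep basis-set superposition in mind: with a double-zeta basis, partners that sit close use each other's basis functions, so the complex and the saddle point both come out a few kcal/mol too low relative to the separated molecules.

The next question keeps the structures fixed and changes only the method applied to them. What does each method give? On the geometries optimised at B3LYP-D3(BJ)/def2-SVP, the saddle point's and those of the minima on both sides, the barrier in electronic energy above the separated molecules in the gas phase comes to 11.8 kcal/mol at B3LYP-D3(BJ)/def2-SVP, 16.3 kcal/mol at M06-2X/6-311+G(d,p), 18.2 kcal/mol at M06-2X/def2-TZVP, 15.5 kcal/mol at ωB97X-D/def2-SVP and 17.8 kcal/mol at ωB97M-V/def2-TZVP.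

How large is each shift against the method that produced the geometries? With B3LYP-D3(BJ)/def2-SVP as the reference, ωB97X-D/def2-SVP//B3LYP-D3(BJ)/def2-SVP gives a barrier, counted from the separated molecules, that is 3.7 kcal/mol higher, in electronic energy in the gas phase. With B3LYP-D3(BJ)/def2-SVP as the reference, M06-2X/6-311+G(d,p)//B3LYP-D3(BJ)/def2-SVP gives a barrier, counted from the separated molecules, that is 4.5 kcal/mol higher, in electronic energy in the gas phase. With B3LYP-D3(BJ)/def2-SVP as the reference, M06-2X/def2-TZVP//B3LYP-D3(BJ)/def2-SVP gives a barrier, counted from the separated molecules, that is 6.4 kcal/mol higher, in electronic energy in the gas phase.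

The medium comes last, with two solvents and two continuum models for each. At B3LYP-D3(BJ)/def2-SVP, in electronic energy, a conductor-like polarizable continuum model of toluene in place of the gas phase raises the barrier, counted from the separated molecules, by 1.7 kcal/mol, and at B3LYP-D3(BJ)/def2-SVP, in electronic energy, the SMD (solvation model based on density) continuum model of toluene in place of the gas phase raises the barrier, counted from the separated molecules, by 1.9 kcal/mol. At B3LYP-D3(BJ)/def2-SVP, in electronic energy, a conductor-like polarizable continuum model of acetonitrile in place of the gas phase raises the barrier, counted from the separated molecules, by 2.9 kcal/mol, and at B3LYP-D3(BJ)/def2-SVP, in electronic energy, the SMD (solvation model based on density) continuum model of acetonitrile in place of the gas phase raises the barrier, counted from the separated molecules, by 3.0 kcal/mol.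

Where does the step lead, once the new ring stands closed? The calculation yields a -18.6 kcal/mol reaction energy in electronic energy between the minima at the two ends of the path at B3LYP-D3(BJ)/def2-SVP in the gas phase. The path ends with a -24.2 kcal/mol reaction energy in electronic energy between the minima at the two ends of the path at ωB97M-V/def2-TZVP//B3LYP-D3(BJ)/def2-SVP in the gas phase.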